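`[CH2:2]1[CH2:5][C@H:8]([O:3][C@@H](c2cc(Cl)cc(c2)Cl)CO)[C@H:4]([c:6]2ccccc2)[N:9]([CH2:1]c2ccc(cc2N)C(O)=O)[CH2:7]1`

A phenyl group on C4, the ether oxygen O3 on C8 and a benzyl arm through C1 on N9 all sit directly on the ring that moves here. The whole molecule: `[CH2:2]1[CH2:5][C@H:8]([O:3][C@@H](c2cc(Cl)cc(c2)Cl)CO)[C@H:4]([c:6]2ccccc2)[N:9]([CH2:1]c2ccc(cc2N)C(O)=O)[CH2:7]1`. O3 leads out to a carbon holding a hydroxymethyl group and a dichlorophenyl ring, and C1 leads to an aminobenzoic acid ring. The moving part runs C7-C2-C5-C8-C4-N9, every atom of the six-membered ring, with the N9-C7 bond completing the loop. What happens here is a piperidine ring moving out of its chair. Start and end carry the same bonds. The neural network potential OrbMol v2 produced both energies and geometries.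

The forecaster began from the plain carbocycle, reasoning that a saturated six-membered amine ought to inherit its crossing cost and its twist-boat energy, trimmed a little by the soft inversion at N9 and the single substituent there. The substituents seemed to matter more: in the chair the phenyl on C4 sat gauche to the benzyl on N9, and O3 sat gauche to the phenyl with syn-axial contacts across the ring. The twist-boat looked able to ease part of this by opening the torsion around C4-N9 and moving O3 to a pseudo-equatorial position, with N9 flattening to help, and that argued for an end form somewhat below the parent ring's value. The crossing, though, needed most ring atoms to approach a common plane, which eclipsed the loaded C8-C4 and C4-N9 bonds, and the forecaster kept the barrier near the parent value for that reason. Contacts between the dichlorophenyl arm and the aminobenzoic arm were judged to survive in part, with little net effect. The forecast settled on a barrier around the parent figure and an end form a little under the parent ring's gap above the start.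

The ring starts as a chair and finishes as a twist-boat. In the chair, O3 on C8 is axial, C6 on C4 is equatorial and C1 on N9 is equatorial. A chair with an axial group need not be the lower of the ring's two chairs. The potential approximates ωB97M-V/def2-TZVPD. Two things are worth tracking along the path, the ring pucker and the geometry at N9. In the chair the total pucker of the ring is 0.58 Å, at the saddle point 0.61 Å, in the twist-boat 0.81 Å. At the transition state the sum of the three bond angles at N9 comes to 332°; it is about 335° in the chair and about 335° in the twist-boat. Now the energies. The zero is the first minimum, in gas-phase electronic energy. The climb out of the chair costs a 12.0 kcal/mol barrier. The path was traced from a single initial conformer. For the barrier the guess was 10.0 kcal/mol, 2.0 kcal/mol too low. The second minimum sits 7.7 kcal/mol above the first. The guess for the end minus the start, 4.5 kcal/mol, was 3.2 kcal/mol too low. The twist-boat then sits behind a barrier of 4.3 kcal/mol for the way back. The step ends short of the inverted chair, which was not computed.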